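How high is the barrier of this step, when one saddle point seems to carry several numbers?

Begin with the structures: `c1(cccc(n1)-c1[nH]c([C:7]([O-:1])=O)nc1-c1cn2ncnc2cc1)C.[Br:8][CH2:2]C=C>>c12n(cc(cc1)-c1nc([nH]c1-c1nc(C)ccc1)[C:7](=O)[O:1][CH2:2]C=C)ncn2.[Br-:8]`. In the substrate, O1 bears the negative charge. Its neighbour C7 carries a second oxygen and stands on the ring carbon between the two nitrogens of a five-membered ring. In the allyl bromide, C2 is a methylene carbon with Br8 on one side and the carbon-carbon double bond on the other. Two bonds change as drawn: O1-C2 forms and C2-Br8 breaks, and Br8 appears in the product as bromide.

In kind, the step is a halide displacement at carbon by a carboxylate.

Three questions are open. How high does the saddle point stand? In which kind of energy is that height given? From where is it counted?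

We need one convention before any number: the zero is the separated molecules, with gas-phase electronic energy, if nothing else is said. Both geometries and energies rest on a neural network potential named OrbMol v2. In that convention the saddle point of this step carries a barrier of 3.2 kcal/mol in electronic energy above the isolated molecules. A single initial conformer stands behind the barrier.

Now turn from the bare electronic energy to the next kind on hand. The treatment of low modes after Grimme places each vibration's entropy between that of a harmonic oscillator and that of a free rotor, the softer the vibration the closer to the rotor, while zero-point energy and enthalpy stay harmonic. Applied to this saddle point, that treatment yields a barrier of 16.9 kcal/mol in free energy (298 K, 1 atm, Grimme's treatment of low modes) above the separated molecules. On the scale of free energy, the barrier from the isolated molecules is 13.7 kcal/mol above its value in electronic energy.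

What happens when the count begins elsewhere? The electronic barrier is 12.1 kcal/mol higher from the complex of both partners than from the separated molecules. The same saddle point also carries a barrier of 15.3 kcal/mol in electronic energy above the complex of both partners. Beside it stands a barrier of 16.6 kcal/mol in free energy above the complex of both partners. The potential mimics ωB97M-V with def2-TZVPD.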